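At the reactant end of the path, every bond still stands as on the left side of this scheme: `O=C1CC[N+:9](=[CH2:1])[N-:6]1.FC(F)(F)[N:7]=[CH2:3]>>O=C1CC[N:9]2[CH2:1][CH2:3][N:7](C(F)(F)F)[N:6]12`. The step drawn here, read from left to right, is a 1,3-dipolar cycloaddition of an azomethine imine to an imine. This way round is computed here as a rival to the other one; whether partners of these two kinds take it in an experiment is not said here.

Read it as you would read any scheme before planning a synthesis. The ring partner is a five-membered ring with two nitrogens side by side and a carbonyl group. N9 carries the formal plus charge and a double bond out of the ring to the methylene carbon C1. N6 carries the formal minus charge and is bonded to the carbonyl carbon. The imine is a small molecule: the methylene carbon C3 is double-bonded to N7, and N7 bears the trifluoromethyl group.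

Two bonds form, C1-C3 and N6-N7. C1-N9 drops to a single bond, and so does C3-N7. Both formal charges are gone on the right side of the scheme. The product has two five-membered rings that share a nitrogen-nitrogen bond, and N9, N6 and N7 make a chain of three nitrogens. The carbonyl group, the two ring methylene groups and the trifluoromethyl group look the same on both sides. The transition state in this calculation is the exo one.

Throughout, energies are given in electronic energy at B3LYP-D3(BJ)/def2-SVP in the gas phase, unless something else is named, and a barrier is counted from the complex of the two partners. Likewise, by bond order is meant the Wiberg bond order in the IAO basis.

Take the two pairs of atoms that must join, C1 with C3 and N6 with N7: at 2% of the stretch of the path in which the bonds change the electronic energy at B3LYP-D3(BJ)/def2-SVP in the gas phase is 10.3 kcal/mol above the complex of the two partners, with C1-C3 at 2.61 Å (bond order 0.09), N6-N7 at 2.63 Å (0.05).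

Where does the transition state lie? The transition state lies at 27% of the stretch of the path in which the bonds change.

How high is it? The calculation gives a barrier of 17.9 kcal/mol in electronic energy above the complex of the two partners at B3LYP-D3(BJ)/def2-SVP in the gas phase. Right beside it stands a barrier of 20.5 kcal/mol in electronic energy above the complex of the two partners at ωB97M-V/def2-TZVP//B3LYP-D3(BJ)/def2-SVP in the gas phase.

How far along are the two forming bonds at that point? The two forming bonds have made 36% of their change in bond order at the transition state, on average: by that measure (under 40% early, over 60% late) it is early; where it lies on the way, in per cent of the stretch, is another measure.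

Do C1-C3 and N6-N7 change together or one after the other? Along the path C1-C3 changes before N6-N7. In numbers, C1-C3 is half changed at 27% of the stretch of the path in which the bonds change, and N6-N7 is half changed at 50% of that stretch. For the shape of the whole route, the path has a single stage.

The same two pairs, C1 with C3 and N6 with N7, are the atoms to look at once again: at 99% of the stretch of the path in which the bonds change the electronic energy at B3LYP-D3(BJ)/def2-SVP in the gas phase is 0.2 kcal/mol above the complex of the two partners, with C1-C3 at 1.54 Å (bond order 0.98), N6-N7 at 1.48 Å (0.91). At 99% of that stretch the path is not yet at its end: the energy there lies 6.0 kcal/mol above the minimum at the product end of the path. The calculation gives a reaction energy in electronic energy between the minima at the two ends of the path at B3LYP-D3(BJ)/def2-SVP in the gas phase that comes to -5.8 kcal/mol.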